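In `C[C:2]1=[CH:6][C@H:5]2[C:7](=O)[O:10][C@@H:11]1[CH:8]=[C:4]2C1CC1>>C[c:2]1[cH:6][cH:5][c:4](C2CC2)[cH:8][cH:11]1.O=[C:7]=[O:10]` the bonds to be dealt with are two, C5-C7 and C11-O10; both break, and every other bond in the step joins atoms that are joined already. As drawn, from left to right, this step is a retro-Diels-Alder loss of carbon dioxide from the bicyclic adduct of a 2-pyrone and an alkyne.

The reactant is `C[C:2]1=[CH:6][C@H:5]2[C:7](=O)[O:10][C@@H:11]1[CH:8]=[C:4]2C1CC1`. Reading round its skeleton, C2, C6, C5, C4, C8 and C11 make a ring of six carbons, and C6-C2 and C4-C8 are the two double bonds drawn in that ring. C5 and C11 stand opposite each other in the ring, and they are the two bridgeheads. Between them runs a bridge of two atoms, C7 and O10. C7 is joined to C5 and to O10 and carries the carbonyl oxygen; O10 is joined to C11. This bridge is a cyclic ester, and with each of the two carbon routes from C5 to C11 it closes a further ring of six atoms.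

The two breaking bonds are of different kinds. C5-C7 joins a ring carbon to the carbonyl carbon, and C11-O10 joins a ring carbon to the ester oxygen.

C5 and C11 each carry one hydrogen and no other group. The methyl group sits on C2, next to C11, the carbon that holds the ester oxygen. The cyclopropyl group sits on C4, next to C5, the carbon that holds the carbonyl carbon. C6 and C8 each carry one hydrogen. Each bridgehead therefore has one neighbour with a group on it and one neighbour with a hydrogen.

The products are `C[c:2]1[cH:6][cH:5][c:4](C2CC2)[cH:8][cH:11]1` and `O=[C:7]=[O:10]`, and each atom of the reactant ends in one of the two. The bridge leaves as carbon dioxide: C7 keeps O10 and its carbonyl oxygen, and O10-C7 rises to a double bond. The ring of six carbons stays and becomes a benzene ring, with the methyl group on C2 and the cyclopropyl group on C4 opposite each other. C5-C6, C5-C4, C2-C11 and C11-C8, drawn single in the reactant, gain double-bond character in that ring. C6-C2 and C4-C8 stand in the same ring in the product. C5 and C11 keep their hydrogens, and the cyclopropyl ring and the methyl group are carried through as drawn.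

How far a bond has come means the share that it has made of its change in Wiberg bond order between the path's two ends; energies are electronic, at B3LYP-D3(BJ)/def2-SVP, in the gas phase, counted from the minimum at the reactant end of the path. The barrier comes to 13.3 kcal/mol, the reaction energy to -48.9 kcal/mol. The saddle point has C5-C7 at 1.70 Å (bond order 0.70) and C11-O10 at 1.95 Å (bond order 0.44). There the two breaking bonds have come 37% of their way on the mean; in its class, 372 steps computed alike, the median is 39% and eight of ten lie between 36% and 41%: this step lies at the lower edge of that span, within a point of its end. These steps split at their median reaction energy, -53.4 kcal/mol: the more downhill half has its saddle points at a median of 39%, the other half at 39%: within a point of each other: in this class the two halves do not part; this step is of the less downhill half. Beside two other classes computed alike, from the most downhill on, each with its median reaction energy and the median of how far the bonds have come at its saddle points: this step's own class, 372 steps: -53.4 kcal/mol, 39%; 101 steps of the kind a ring closure of an N-acyl nitrile imine to a 1,3,4-oxadiazole: -31.7 kcal/mol, 16%; 46 steps of the kind a five-centre loss of nitrous acid from a nitroalkane: +17.8 kcal/mol, 61%. Of every 100 steps of this step's class 0 have the bond in C5-C7's place further along at the saddle point, 83 the one in C11-O10's place, and in 17 the two are level or no call can be made; in this step C11-O10 is the further along. Eight of ten or more of the steps of this step's class keep within 3 points of its median; allow for as much on a next step of the class. At the more reliable ωB97M-V/def2-TZVP the median reaction energy for the ring closure of an N-acyl nitrile imine to a 1,3,4-oxadiazole would be about -41 kcal/mol in place of -31.7 kcal/mol.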